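Start with what is drawn. The diene is `Br[c:4]1[cH:3][cH:7][cH:1]o1`, a five-membered ring with one oxygen, and its C4 carries a bromine while C1, C7 and C3 carry only hydrogen. The alkene partner is `[CH2:8]=[C:5](Br)C(=O)OC`: C5 bears both a bromine and the methyl ester group, and C8 is a plain methylene end. In the product `COC(=O)[C@]1(Br)C[C@H]2C=C[C@]1(Br)O2` the two bromine-bearing carbons are joined to each other.

Two bonds form: C4-C5 is a new bond, and C1-C8 is a new bond. Inside the old ring, C4-C3 drops to a single bond, C7-C1 drops to a single bond, and C3-C7 rises to a double bond. In the alkene, C5-C8 drops to a single bond. The reacting atoms make a ring of six at the transition state, which the calculation has as exo, with the diene s-cis.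

How high is the climb to that saddle point? And does the answer stay put when the same geometry is handed to another method?

A convention comes before any energy: what follows is electronic energy at ωB97M-V/def2-TZVP on geometries from B3LYP-D3(BJ)/def2-SVP in the gas phase wherever nothing else is named, with each barrier counted from the separated molecules. On that footing the optimised saddle point stands at a 17.9 kcal/mol barrier in electronic energy above the separated molecules at ωB97M-V/def2-TZVP//B3LYP-D3(BJ)/def2-SVP in the gas phase.

That is one reading of one structure. For the same structure, with the saddle point and the minima on both sides kept as optimised at B3LYP-D3(BJ)/def2-SVP, the barrier in electronic energy above the separated molecules in the gas phase comes to 12.4 kcal/mol at B3LYP-D3(BJ)/def2-SVP, 11.8 kcal/mol at B3LYP-D3(BJ)/6-31G(d), 16.1 kcal/mol at B3LYP-D3(BJ)/def2-TZVP, 9.5 kcal/mol at PBE0-D3(BJ)/def2-SVP and 17.9 kcal/mol at ωB97M-V/def2-TZVP.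

The shifts are counted against the method that supplied the geometry. Changing only the basis to the other one of like size, going from B3LYP-D3(BJ)/def2-SVP to B3LYP-D3(BJ)/6-31G(d)//B3LYP-D3(BJ)/def2-SVP, in electronic energy in the gas phase, moves the barrier, counted from the separated molecules, by 0.6 kcal/mol, which counts as about the same. With the triple-zeta basis, going from B3LYP-D3(BJ)/def2-SVP to B3LYP-D3(BJ)/def2-TZVP//B3LYP-D3(BJ)/def2-SVP, in electronic energy in the gas phase, raises the barrier, counted from the separated molecules, by 3.8 kcal/mol. Swapping the functional, going from B3LYP-D3(BJ)/def2-SVP to PBE0-D3(BJ)/def2-SVP//B3LYP-D3(BJ)/def2-SVP, in electronic energy in the gas phase, lowers the barrier, counted from the separated molecules, by 2.8 kcal/mol.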